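`C[S:1]Cc1ccccc1F.C=C[CH2:5][Cl:3]`

Sulfur S1 of `CSCc1ccccc1F` carries a methyl group and a benzyl group whose ring bears fluorine next to the point of attachment. Carbon C5 of `C=C[CH2:5][Cl:3]` is a methylene carbon that carries Cl3 and is joined to a vinyl group. Drawn in full, the step is `C[S:1]Cc1ccccc1F.C=C[CH2:5][Cl:3]>>C=C[CH2:5][S@+:1](C)Cc1ccccc1F.[Cl-:3]`. S1-C5 forms and C5-Cl3 breaks. On the right, S1 bears three carbon groups and a formal positive charge, and Cl3 stands alone as chloride. The step drawn here, read from left to right, is a bimolecular alkylation of a sulfide by an alkyl halide to a sulfonium salt.

From the structures one would expect S1 to attack C5 from the side opposite Cl3. The forecaster reasoned that the two bond events should occur in a single stage through one transition state. The forecaster argued that the double bond next to C5 should spread the positive charge building on C5 and so ease the climb. It expected the fluorinated benzyl group to lessen the nucleophilicity of sulfur slightly, and it judged that sulfur would remain a competent nucleophile. The forecaster expected chloride to be a reasonable leaving group but no excellent one. The forecaster inferred a value for the barrier from these points. The forecaster reasoned that neutral sulfur would be a weaker nucleophile than the departing anion. The forecaster concluded that the transition state would be central, with C5-Cl3 changing ahead of S1-C5.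

The level is B3LYP-D3(BJ)/ma-def2-SVP (with p functions on hydrogen) in a conductor-like polarizable continuum model of acetonitrile and the energies are given in electronic energy, unless something else is named; a barrier is counted from the complex of the two partners; the geometries were optimised in that medium too. The bond orders are of Wiberg's kind, in the IAO basis. Looking at S1 and Cl3 on either side of C5, at 3% of the stretch of the path in which the bonds change the electronic energy at B3LYP-D3(BJ)/ma-def2-SVP (with p functions on hydrogen) in a conductor-like polarizable continuum model of acetonitrile is 5.2 kcal/mol above the complex of the two partners, with S1-C5 at 3.04 Å (bond order 0.04), C5-Cl3 at 1.96 Å (0.84). Where does the transition state lie? The transition state lies at 47% of the stretch of the path in which the bonds change. Around C5, at 47% of the stretch of the path in which the bonds change the electronic energy at B3LYP-D3(BJ)/ma-def2-SVP (with p functions on hydrogen) in a conductor-like polarizable continuum model of acetonitrile is 13.9 kcal/mol above the complex of the two partners, with S1-C5 at 2.59 Å (bond order 0.32), C5-Cl3 at 2.49 Å (0.35). On the position of this saddle point, the blind forecast that the transition state would be central holds: the two forming and breaking bonds have made 48% of their change in bond order at the transition state, on average: by that measure (under 40% early, over 60% late) it is central; where it lies on the way, in per cent of the stretch, is another measure. In how many stages do the bonds change? The blind forecast that the path would run in one stage holds: along the path the bonds change in one stage. Do S1-C5 and C5-Cl3 change together or one after the other? The forecast that C5-Cl3 would change before S1-C5 along the path has the numbers leaning in its favour: they put C5-Cl3 ahead at the transition state, though not by enough on every measure for a firm call.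

For the climb, the calculation finds a barrier in electronic energy above the complex of the two partners at ωB97M-V/def2-TZVP//B3LYP-D3(BJ)/ma-def2-SVP (with p functions on hydrogen) in a conductor-like polarizable continuum model of acetonitrile that comes to 24.6 kcal/mol. Beside it stands a barrier in electronic energy above the complex of the two partners at B3LYP-D3(BJ)/ma-def2-SVP (with p functions on hydrogen) in a conductor-like polarizable continuum model of acetonitrile that comes to 13.9 kcal/mol. The blind forecast of 20.0 kcal/mol for the barrier in electronic energy above the complex of the two partners at B3LYP-D3(BJ)/ma-def2-SVP (with p functions on hydrogen) in a conductor-like polarizable continuum model of acetonitrile came out 6.1 kcal/mol too high. In the calculation, the point at 47% of the stretch of the path in which the bonds change is not the path's end: its energy stands 19.5 kcal/mol above the minimum at the product end of the path. Overall the step has a -5.6 kcal/mol reaction energy in electronic energy between the minima at the two ends of the path at B3LYP-D3(BJ)/ma-def2-SVP (with p functions on hydrogen) in a conductor-like polarizable continuum model of acetonitrile.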